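The step to work through is this one: `[Pd:1]([C@@H:5]([CH2:6]c1cccc(c1/C=C1/SC(Nc2cc(C)on2)=NC1=O)F)C(=O)OC)(<-[C:2]1N(C=CN1C(C)C)C(C)C)[Br:3]>>[PdH:1]<-1([Br:3])(<-[CH:6](c2cccc(F)c2/C=C2/SC(=NC2=O)Nc2noc(C)c2)=[CH:5]1C(OC)=O)<-[C:2]1N(C(C)C)C=CN1C(C)C`

As drawn, Pd1-H6 forms, and C6-H6 breaks; C6 joins Pd1 as part of the bound alkene. What happens here is the loss of a beta hydrogen from a palladium alkyl to the metal. A sound answer reads the drawing first, and the atoms that stay in place deserve as much care as those that travel. The neural network potential OrbMol v2 yielded the geometries and energies. Now to the metal and its surroundings. At the start Pd1 carries a diisopropyl imidazolylidene carbene and bromide. The alkyl group on the metal runs through C5, which bears a methyl ester and its own hydrogen, to C6, which bears a second hydrogen and an aromatic ring. That ring holds fluorine at one meta position and, at the ortho position beside it, an exocyclic alkene leading to a ring of sulfur, nitrogen and a carbonyl group, whose amino group carries a methyl-substituted isoxazole. This side chain keeps all its bonds throughout the step, while the stereocentre drawn at C5 is gone at the end.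

The drawing leaves several matters open. Is H6 already in touch with the metal at the start? At the start H6 and C6 are held by Pd1 in an agostic contact, which the drawing does not show. What do the marks on the metal stand for? An arrow marks a ligand atom that lends electrons to the metal, and arrows from neighbouring carbons stand together for one side-on hold. Which atoms face each other across the metal, and does anything rearrange? On Pd1, C5 lies opposite C2 at the start and the former H6 opposite Br3 at the end; rearranged forms were not computed. How do the ester and the aromatic ring lie on the new alkene? The bound alkene ends with its two groups on opposite sides of the double bond.

Next comes the shape at the three points. How far has the hydrogen left its carbon? At the start C6-H6 is 1.23 Å, at the saddle point 1.68 Å. Where has it arrived? Pd1-H6 is 1.56 Å at the saddle and 1.54 Å at the end. Does the metal keep hold of C6 on the way? At the start Pd1-C6 is 2.27 Å, at the saddle point 2.22 Å. What angle does the moving hydrogen make? At the transition state the angle C6-H6-Pd1 is 87°, at the end 63°. How does the carbon pair respond? Pd1-C5 moves from 2.04 Å at the start to 2.13 Å in the transition state and to 2.25 Å at the end. C5-C6 passes from 1.48 Å through 1.41 Å in the transition state to 1.36 Å. What happens to the ligands that stay? Pd1-C2 goes from 2.08 Å at the start to 2.04 Å in the transition structure and to 2.00 Å at the end. Pd1-Br3 comes to 2.50 Å at the saddle, against 2.44 Å at the start and 2.56 Å at the end.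

The energies remain. OrbMol v2 was fitted to ωB97M-V/def2-TZVPD, and a small network taught at this level on like steps corrected its electronic energies. Both values below belong to the same path. The scale is gas-phase electronic energy, from the starting minimum. The path passes through a saddle point 2.5 kcal/mol above the start. The barrier rests on one starting conformer. The second minimum sits 2.5 kcal/mol below the first. How far can these values be trusted? In one direction, forward or back, the barrier is near the error of the method. The electronic energies hold no zero-point energy, and a hydrogen moves in this step. Does the energy profile reach beyond this step? The earlier and later steps of the cycle were left out.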